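Here is my step, `N#CC[C@H:10]1[CH2:9][c:8]2[cH:1][cH:2][cH:11][cH:7][c:5]21>>N#CC/[CH:10]=[c:5]1/[c:8](=[CH2:9])[cH:1][cH:2][cH:11][cH:7]1`: how far along its path does the saddle point lie, and where does that stand among steps of its kind?

Start with the bonds, by their labels. The one bond that breaks is C10-C9, and every other change is a change of bond order. C10-C5 and C8-C9 rise to double bonds, while C8-C5 and C8-C1 drop to single bonds. C1-C2 and C11-C7 gain double-bond character.

As drawn, from left to right, this step is an electrocyclic ring opening of a cyclobutene.

Now read the two structures slowly. The reactant, `N#CC[C@H:10]1[CH2:9][c:8]2[cH:1][cH:2][cH:11][cH:7][c:5]21`, is a benzene ring fused to a four-membered ring. The four-membered ring holds C10, C9, C8 and C5. The benzene ring holds C8, C1, C2, C11, C7 and C5, so C8 and C5 belong to both rings. C9 is a methylene carbon, bonded to C8 and to C10. C10 is a stereocentre: it carries one hydrogen and a cyanomethyl group, which is a methylene carbon joined to a cyano group, and it is bonded to C5 as well as to C9. That side chain is the one substituent in the molecule, and it sits directly on one end of the breaking bond. The other end, C9, bears two hydrogens. C1, C2, C11 and C7 each bear one hydrogen, and C1 and C7 stand next to the fusion atoms C8 and C5.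

The product, `[CH2:9]=[c:8]1[cH:1][cH:2][cH:11][cH:7]/[c:5]1=[CH:10]\CC#N`, keeps one ring, made of the same six carbons. Two double bonds run out of that ring. The one at C8 ends in a methylene group, C9, and the one at C5 ends in C10, which keeps its hydrogen and its cyanomethyl group. Inside the ring, the drawn double bonds are C1-C2 and C11-C7, and C8-C5 is a single bond joining the two carbons that carry the outer double bonds. C10 has stopped being a stereocentre, and the double bond C10-C5 is drawn with the cyanomethyl group trans to C8. The cyano group and the methylene carbon that links it to C10 appear unchanged on both sides. One neutral molecule goes in, and one neutral molecule with the same atoms comes out.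

At B3LYP-D3(BJ)/def2-SVP in the gas phase: electronic energies, counted from the minimum at the reactant end of the path; a bond's progress is the share made of its change in Wiberg bond order between the path's two ends. 41.9 kcal/mol up to the saddle point, +16.8 kcal/mol from end to end of the path. At the saddle point C10-C9 measures 2.30 Å (bond order 0.59). The breaking bond has come 46% of its way at the saddle point; the 210 steps of its class computed alike show a median of 45%, eight of ten between 41% and 49%: this step lies inside that span. Cut in two at their median reaction energy, -9.5 kcal/mol, these steps part so: the more downhill half has its saddle points at a median of 46%, the other half at 43%: in this class the two halves do not part clearly; this step is of the less downhill half. Three classes, computed alike and ordered by their median reaction energies, each with that median and, behind it, the median of how far the bonds have come at its saddle points: 205 steps of the kind a 1,3-dipolar cycloaddition of a nitrile sulfide to an alkyne: -75.4 kcal/mol, 18%; 94 steps of the kind a six-electron ring closure of a dienylketene to a cyclohexa-2,4-dienone: -28.2 kcal/mol, 28%; this step's own class, 210 steps: -9.5 kcal/mol, 45%.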